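`COC[N:2]=[N+:9]=[N-:1].COCC[C:3]#[CH:4]>>COCC[c:3]1[n:1][n:9][n:2](COC)[cH:4]1`

`COC[N:2]=[N+:9]=[N-:1].COC(=O)OC[C:3]#[CH:4]>>COC[n:2]1[n:9][n:1][c:3](COC(=O)OC)[cH:4]1`

One class holds both reactions shown: taken from left to right as drawn, either one is a 1,3-dipolar cycloaddition of an azide to an alkyne.

In both the methoxymethyl member and the methoxycarbonyloxy member the azide is the same: a chain of N2, N9 and N1, with a methoxymethyl group of its own on N2 and formal charges drawn on the other two, plus on N9 and minus on N1. Each alkyne on the left-hand side is terminal: C4 bears a hydrogen, and C3 bears a methylene carbon. The right-hand side of each reaction is a single molecule, a triazole. Its ring has five atoms, three nitrogens and two carbons. That ring holds two bonds the left-hand side lacks: N2-C4 and N1-C3. No pair of atoms bonded on the left is parted on the right; the triple bond C4-C3 is now a ring bond, and the formal charges on N9 and N1 are gone. The one change from member to member lies in the alkyne's tail. On the methylene carbon attached to C3, the methoxymethyl member carries a methoxymethyl group and the methoxycarbonyloxy member a methoxycarbonyloxy group. On both sides of each reaction that group stands one carbon away from C3, neither on a reacting atom nor next to one.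

At neither level is a structure relaxed again: reactants and products stand as optimised at B3LYP-D3(BJ)/def2-SVP; either member's reaction energy is a difference between the separate, relaxed molecules of the two sides: right-hand side less left-hand side; gas phase and electronic energy are common to the four reaction energies; lower means further towards the negative; at 1.0 kcal/mol or less apart, two reaction energies are too close to call.

At B3LYP-D3(BJ)/def2-SVP, -76.0 kcal/mol is computed as the reaction energy of the methoxymethyl member, -79.0 kcal/mol as that of the methoxycarbonyloxy member: a difference of 3.0 kcal/mol, and the methoxycarbonyloxy member lies lower.

Taken at B3LYP-D3(BJ)/def2-TZVP, the reaction energy is -67.1 kcal/mol in the methoxymethyl member's case and -70.4 kcal/mol in the methoxycarbonyloxy member's, so that the methoxycarbonyloxy member lies 3.3 kcal/mol lower.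

Subtracting the methoxymethyl member's reaction energy from the methoxycarbonyloxy member's gives the energy of a formal exchange: the methoxycarbonyloxy member's reaction forwards, the methoxymethyl member's backwards.

Between B3LYP-D3(BJ)/def2-SVP and B3LYP-D3(BJ)/def2-TZVP the shifts in reaction energy are +8.9 kcal/mol for the methoxymethyl member, +8.6 kcal/mol for the methoxycarbonyloxy member; the difference between the two changes by 0.3 kcal/mol, from -3.0 kcal/mol to -3.3 kcal/mol.

Within the class (697 counted pairs from 504 reactions), the median shift of a reaction energy is 8.3 kcal/mol in size, the median change of a difference 0.5 kcal/mol; eight in ten differences change by 0.9 kcal/mol or less; a lower member can be named at B3LYP-D3(BJ)/def2-SVP in 438 pairs: at B3LYP-D3(BJ)/def2-TZVP the same member is lower in 390, the other in none, and the call is too close in 48; this pair is one of the pairs counted for the class.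

For one more pair from the class, carry the difference at B3LYP-D3(BJ)/def2-SVP over unchanged; eight times out of ten the difference at B3LYP-D3(BJ)/def2-TZVP lies within 0.9 kcal/mol of that; in 390 of the 438 ranked pairs the lower member stays the same; single reaction energies are shifted at least twice as much, 8.3 kcal/mol against 0.5 kcal/mol in the median; the accuracy of either level is not what these counts test.

Held against that rule, this pair's difference changes by 0.3 kcal/mol, within the rule's 0.9 kcal/mol; and the methoxycarbonyloxy member keeps the lower reaction energy from B3LYP-D3(BJ)/def2-SVP to B3LYP-D3(BJ)/def2-TZVP.

How often such an estimate holds was counted on some computed cases of the class; for further cases it may hold less often.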